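`CCOC(=O)/[CH:8]=[CH:2]/[O:7][CH2:4][C:1]#[CH:6]>>CCOC(=O)[C@H:8]([CH:6]=[C:1]=[CH2:4])[CH:2]=[O:7]`

`O=[N+]([O-])/[CH:8]=[CH:2]/[O:7][CH2:4][C:1]#[CH:6]>>O=[N+]([O-])[C@@H:8]([CH:6]=[C:1]=[CH2:4])[CH:2]=[O:7]`

The pair shown is made of two reactions of a single class: from left to right as drawn, a propargyl Claisen-type [3,3]-sigmatropic rearrangement to an allene each time.

The ethoxycarbonyl member and the nitro member share one six-atom chain: C8, C2, O7, C4, C1 and C6, in that order. On the left-hand side of each, C8 and C2 form an alkene, O7 is an ether oxygen between C2 and C4, and C1 and C6 form a terminal alkyne. On the right-hand side of each, C2 and O7 form an aldehyde, while C6, C1 and C4 form an allene with C4 as its methylene end, and that allene hangs from C8 through C6.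

C8-C6 forms, a bond the left-hand side lacks, and O7-C4 breaks. C2-O7 rises to a double bond, C8-C2 drops to a single bond, C4-C1 rises to a double bond, and C1-C6 goes from triple to double.

The one group that differs is the one on C8: an ethoxycarbonyl group, held through its carbonyl carbon, in the ethoxycarbonyl member, and a nitro group, held through nitrogen, in the nitro member. C8 is an atom whose bonds change, so the group stands directly on a reacting atom on both sides. On the left-hand side it shares C8 with the alkene bond; on the right-hand side it shares C8 with the aldehyde carbon C2 and the allene carbon C6.

A reaction energy is, for both members, the difference between the reactant and the product, each at its lowest located minimum, left-hand side subtracted from right-hand side; the same structures, those optimised at B3LYP-D3(BJ)/def2-SVP, are used at both levels; lower means further towards the negative; at 1.0 kcal/mol or less apart, two reaction energies are too close to call; only the level changes; the reaction energies stay electronic and in the gas phase.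

Taken at B3LYP/def2-SVP, the reaction energy is -14.0 kcal/mol in the ethoxycarbonyl member's case and -17.8 kcal/mol in the nitro member's: a difference of 3.8 kcal/mol, and the nitro member lies lower.

The reaction energies at B3LYP-D3(BJ)/def2-SVP are -15.9 kcal/mol (the ethoxycarbonyl member) and -18.3 kcal/mol (the nitro member); the difference comes to 2.4 kcal/mol, and the lower value belongs to the nitro member.

The difference, the nitro member's reaction energy less the ethoxycarbonyl member's, is itself a reaction energy: that of a formal exchange, the nitro member's reaction run forwards and the ethoxycarbonyl member's run backwards.

Between B3LYP/def2-SVP and B3LYP-D3(BJ)/def2-SVP the shifts in reaction energy are -1.9 kcal/mol for the ethoxycarbonyl member, -0.5 kcal/mol for the nitro member; that takes the difference from -3.8 kcal/mol to -2.4 kcal/mol: a change of 1.4 kcal/mol.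

In this class, where 79 pairs of 54 reactions are counted, the median shift of a reaction energy is 1.9 kcal/mol in size, the median change of a difference 0.8 kcal/mol; eight in ten differences change by 1.5 kcal/mol or less; for the 72 pairs that can be ranked at B3LYP/def2-SVP, the ranking at B3LYP-D3(BJ)/def2-SVP is the same in 67, reversed in none and too close to call in 5; this pair was itself counted.

Looking ahead to the next pair of this class, the difference at B3LYP/def2-SVP serves as the estimate at B3LYP-D3(BJ)/def2-SVP, to within 1.5 kcal/mol eight times out of ten; of the 72 ranked pairs the ranking survives in 67; one reaction energy alone shifts by 1.9 kcal/mol in the median, at least double the 0.8 kcal/mol of a difference; the accuracy of either level is not what these counts test.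

This pair: a change of 1.4 kcal/mol in the difference, within the 1.5 kcal/mol that covers eight pairs in ten; the ranking is the same both times: the nitro member lies lower at B3LYP/def2-SVP and at B3LYP-D3(BJ)/def2-SVP.

How often such an estimate holds was counted on some computed cases of the class; for further cases it may hold less often.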